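What gives way first in this anion? I write the step down as drawn: `COc1ccc(-c2ccc3[c:10]([C:4](=[O:3])[O-:8])[n:7][o:9][c:6]3c2)cc1>>COc1ccc(-c2ccc([C:10]#[N:7])[c:6]([O-:9])c2)cc1.[C:4](=[O:3])=[O:8]`. As drawn, from left to right, this step is a Kemp decarboxylation, in which a 1,2-benzisoxazole-3-carboxylate loses carbon dioxide as the N-O bond breaks, drawn as one step.

I start with the left side. A five-membered ring is fused to a six-membered ring. That five-membered ring holds N7 bonded to O9, with C10 next to N7 and C6 next to O9. C10 carries the carboxylate group, which is C4 with O3 and O8. A methoxyphenyl group hangs on the six-membered ring and passes through unchanged.

Now the right side. C10 and N7 make up a cyano group. O9 stands on C6 as an anionic oxygen. C4 has left as carbon dioxide. The formal negative charge sits on O8 on the left and on O9 on the right.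

I count the changes. Two bonds must break: C4-C10 and N7-O9. No bond forms as drawn. That leaves me with open questions. Do the two bonds go in one stage or in two? Which of them has gone further at the saddle point? Does the charge reach O9 by then?

I need a yardstick for progress: charges are IAO charges and bond orders are Wiberg bond orders in the IAO basis, at B3LYP-D3(BJ)/ma-def2-SVP (with p functions on hydrogen).

I take the lengths. The reactant has a C4-C10 distance of 1.53 Å at the reactant end of the path and an N7-O9 distance of 1.41 Å. The saddle point, with a single imaginary frequency of 405i cm-1, has lengths of 1.81 Å for C4-C10 and 2.13 Å for N7-O9 at the transition state. The path has a single stage. That settles the stages.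

Now the sequence. Along the path C4-C10 lags behind N7-O9. I check this against the bond orders: the bond order of N7-O9 at the transition state, 0.35, is smaller than that of C4-C10, 0.50. C4-C10 has made 46% of its change in bond order at the transition state, and N7-O9 has made 68% of its change in bond order.

Where does that put the saddle point on the path? The saddle point is central, and on average the two breaking bonds stand at 57% of their change in bond order at the transition state.

What of C10-N7 and O9-C6, the bonds next to the breaking ones? The calculation has a C10-N7 bond order of 2.14 and an O9-C6 bond order of 1.35.

Next, the charge. I compare the same atom at both points: O9 carries a charge of -0.21 e on O9 at the reactant end of the path and a charge of -0.53 e on O9 at the transition state.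

Only the energies remain. I fix the convention: here the level is PBE0-D3(BJ)/def2-TZVP//B3LYP-D3(BJ)/ma-def2-SVP (with p functions on hydrogen) in a conductor-like polarizable continuum model of acetonitrile, energies are told in electronic energy with zero-point energy and a barrier is measured from the reactant at its lowest located minimum, save where something else is named; the geometries were optimised in that medium too. How high is the climb? The step costs a barrier of 22.0 kcal/mol at PBE0-D3(BJ)/def2-TZVP//B3LYP-D3(BJ)/ma-def2-SVP (with p functions on hydrogen) in a conductor-like polarizable continuum model of acetonitrile, in electronic energy with zero-point energy, above the reactant at its lowest located minimum.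

And where does it end? The cyano anion and carbon dioxide stand at a -20.7 kcal/mol reaction energy at PBE0-D3(BJ)/def2-TZVP//B3LYP-D3(BJ)/ma-def2-SVP (with p functions on hydrogen) in a conductor-like polarizable continuum model of acetonitrile, in electronic energy with zero-point energy, between the separate, relaxed molecules of the two sides.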